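Notes to self on a fragmentation. On seeing `[H]/N=C(/OC)OC#N`, the forecaster thought of one cyclic transition state that would split the reactant into two neutral fragments. The whole step as labelled is `[H]/N=[C:3](\[O:4][C:7]#[N:9])[O:5]C>>C[O:5][N+:9]#[C-:7].N=[C:3]=[O:4]`.

What the drawings say. In the reactant C3 carries an imine nitrogen, the methoxy oxygen O5 and the oxygen O4, and O4 carries the cyano group made of C7 and N9. In the products O5 sits on N9, giving `[C-:7]#[N+:9][O:5]C`, and C3 keeps O4 and its nitrogen, giving `N=[C:3]=[O:4]`. So O5-N9 forms, O4-C7 breaks and C3-O5 breaks. The reacting atoms C3, O4, C7, N9 and O5 make a ring of five atoms at the transition state.

Now the forecaster's reasoning toward its guesses. The forecaster argued that the linear cyano group would have to bend its nitrogen toward O5 inside the small ring, and that this deformation should be costly. It reasoned that O5 would have to give up a good position on a stabilised imidate carbon. The forecaster judged the oxygen-substituted isocyanide to be a poor product in energy, and it expected this to add to the barrier. The forecaster concluded that the barrier should stand above that of a simple four-centre elimination. On the geometry, the forecaster assumed that the sharing between C3 and its three heteroatom neighbours would be given up only gradually. It inferred that the breaking at C3 should be advanced before the weak new bond from oxygen to nitrogen had formed to any extent. So the forecaster expected a late transition state, and it expected C3-O5 to be stretched beyond its normal length. It expected O5-N9 to be still longer than a relaxed single bond between oxygen and nitrogen.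

Next, what the calculation gives, geometry before energy. The saddle point shows O5-N9 at 1.45 Å and O4-C7 at 1.79 Å and C3-O5 at 1.68 Å at the transition state. Setting the two breaking bonds side by side: C3-O5 at the transition state, 1.68 Å, is shorter than O4-C7, 1.79 Å.

A note on definitions before the electronic measures: the charges are IAO charges and the bond orders are of Wiberg's kind, in the IAO basis, at B3LYP-D3(BJ)/def2-SVP on the data set's geometries. For the new bond the calculation gives a bond order of 0.88 for O5-N9 at the transition state. For the two breaking bonds, the bond order of O4-C7 at the transition state, 0.54, and that of C3-O5, 0.52, are about the same. The bond that stays in the isocyanic acid fragment has a bond order of 1.45 for C3-O4 at the transition state. On how far each has changed: O5-N9 stands at 84% of its change in bond order, and C3-O5 stands at 53% of its change in bond order. For the third bond, O4-C7 stands at 52% of its change in bond order. Comparing the forming bond with the one at the imidate carbon: at the transition state, C3-O5 is less advanced than O5-N9. So the forecaster's guess that the breaking at C3 would run ahead of the new bond does not hold. Over the set, on average the three forming and breaking bonds stand at 63% of their change in bond order at the transition state. The calculation also gives a synchronicity of 0.83 at the transition state. For the charges I keep two, a charge of 0.50 e on C3 at the transition state and a charge of -0.12 e on O5.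

Now the energies, with the convention stated once: what follows is electronic energy at B3LYP-D3/TZVP in the gas phase wherever nothing else is named, with each barrier counted from the reactant as the data set optimised it on its own. The energies are the RGD1 data set's own, at B3LYP-D3/TZVP; the set assigned the saddle point to this reaction with a trained classifier and reports no path followed from it at a DFT level; bond orders and charges are ours, at B3LYP-D3(BJ)/def2-SVP on the data set's geometries. The calculation gives an 87.3 kcal/mol barrier in electronic energy at B3LYP-D3/TZVP in the gas phase (above the reactant as the data set optimised it on its own). Between the two sides it gives a reaction energy in electronic energy at B3LYP-D3/TZVP in the gas phase (between the molecules of the two sides, each as the data set optimised it on its own) that comes to 46.0 kcal/mol. For the way back it gives a 41.3 kcal/mol reverse barrier in electronic energy at B3LYP-D3/TZVP in the gas phase (above the separate products, each as the data set optimised it on its own).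

Verdicts, item by item. On the barrier: the blind forecast of 52.0 kcal/mol for the barrier in electronic energy at B3LYP-D3/TZVP in the gas phase (above the reactant as the data set optimised it on its own) came out 35.3 kcal/mol too low. On the position of the saddle point: the blind forecast that the transition state would be late holds: this is a late transition state. On the forming bond: the blind forecast of 1.85 Å for O5-N9 at the transition state came out 0.40 Å too long. On the breaking bond at the imidate carbon: the forecast of 1.95 Å for C3-O5 came out 0.27 Å too long.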